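What does this step look like, bond by bond, and what does it come to?

Take the drawing as it stands: `F[C:4][F:3].CC[C:1]#[C:2]OC(F)(F)F>>CC[C:1]1=[C:2](OC(F)(F)F)[C@@:4]1(F)[F:3]`. As drawn, from left to right, this step is an addition of a singlet carbene to an alkyne (a cyclopropene forms).

Look at the reacting atoms of each partner. On the left, `F[C:4][F:3]` is the carbene: its carbon, C4, bears two fluorine atoms, one of them labelled F3, and has two bonds in all. Beside it stands `CC[C:1]#[C:2]OC(F)(F)F`, the alkyne, whose triple bond joins C1 and C2. C1 bears an ethyl group. C2 bears the oxygen of a trifluoromethoxy group. All three molecules are neutral as drawn.

On the right there is one molecule, `CC[C:1]1=[C:2](OC(F)(F)F)[C:4]1(F)[F:3]`, a cyclopropene. Its ring has three carbon atoms. C4-C1 is a new bond and C4-C2 is a new bond, and these two bonds are the ones that form. Each links the carbene carbon to one end of the former triple bond. No bond breaks as drawn: C1 and C2 remain bonded to each other, by a triple bond on the left and by a double bond on the right. C4, with two bonds on the left, has four on the right.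

Energies, geometries and harmonic frequencies alike come from B3LYP-D3(BJ)/def2-SVP, gas phase; throughout this class two molecules become one; a reaction energy here is the product side's energy less the reactant side's, taken between the separate, relaxed molecules of the two sides; free energies are for ideal gases at 298.15 K, each species at 1 atm. A correction of +16.1 kcal/mol leads from this step's reaction energy of -64.5 kcal/mol in electronic energy to -48.4 kcal/mol in free energy. Two molecules end as one, so free motion has turned into vibration: the entropy term alone comes to +13.3 kcal/mol; the rest of the correction, +2.8 kcal/mol, is zero-point energy and thermal enthalpy. For the 22,021 computed steps of whatever class in which two molecules become one, the largest with 28 non-hydrogen atoms, around a median of +18.1 kcal/mol, four in five of the corrections lie from +16.1 kcal/mol to +19.7 kcal/mol; so a step of no known class is estimated by its electronic reaction energy plus 18.1 kcal/mol, with 2.0 kcal/mol as the margin. That margin comes from the classes counted, most of them cycloadditions, and does not hold for every class: many steps that join two molecules add only about 15 kcal/mol. Counting this class alone, 239 steps give a median correction of +16.0 kcal/mol, four in five between +15.2 kcal/mol and +16.9 kcal/mol; this step lies inside that range. The class's rule gives a further step's reaction energy in free energy as its electronic reaction energy plus 16.0 kcal/mol, give or take 0.9 kcal/mol (how far that range reaches from its median); it is the correction's spread that the margin measures: how accurate the reaction energy is at this level is another matter. On this step the coarser rule gives -46.4 kcal/mol against -48.4 kcal/mol computed: 2.0 kcal/mol apart, inside the coarser rule's margin of 2.0 kcal/mol. Worked with the class's median, -64.5 kcal/mol plus 16.0 kcal/mol comes to -48.5 kcal/mol, 0.1 kcal/mol from the computed -48.4 kcal/mol, inside the class's margin of 0.9 kcal/mol; here the class's rule comes nearer.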